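`C#C[C@@H](C)[CH2:8][C:4]#[N:1]`

Reading the drawing: C8 is a methylene carbon that carries the cyano group through C4, with N1 as the terminal atom of that group: `C#C[C@@H](C)[CH2:8][C:4]#[N:1]>>C#C[C@@H](C)[CH2:8][N+:1]#[C-:4]`. The steps of one class all share one pattern of changing bonds between the same elements; in this step a carbon-nitrogen bond forms and a carbon-carbon bond breaks; the members are steps that start from one molecule, taken from two public data sets and computed anew. The sorting looks at the changing bonds and at which of them share an atom, at nothing beyond in the molecule; the members hold up to 10 non-hydrogen atoms. Back to the reactant, `C#C[C@@H](C)[CH2:8][C:4]#[N:1]`, a small open-chain nitrile with no ring anywhere. C4 has two neighbours as drawn: C8, and N1, to which it is triply bonded. N1 has C4 as its one neighbour, and both atoms are drawn without formal charge. C8 holds two hydrogens, and its remaining neighbour is a methine carbon, a stereocentre, bearing a methyl group and an ethynyl group that ends in a terminal alkyne hydrogen. None of the alkyne carbons is labelled: they stand outside the reacting atoms. In the step, C8-C4 breaks and C8-N1 forms, which joins the methylene carbon to the other end of the cyano group. The product, `[C-:4]#[N+:1][CH2:8][C@H](C)C#C`, is the isocyanide: C8 now bears N1, N1 has two neighbours and a formal positive charge, and C4 is a terminal carbon with a formal negative charge. The geometries come from B3LYP-D3(BJ)/def2-SVP; the barriers, electronic energies in the gas phase, count from the minimum at the reactant end of the path. At B3LYP-D3(BJ)/def2-SVP this step's barrier is 63.8 kcal/mol, at ωB97M-V/def2-TZVP 58.6 kcal/mol: a move by -5.2 kcal/mol. Its class, 297 steps computed alike, has a median of -1.9 kcal/mol for that change, with eight of ten from -5.2 kcal/mol to +5.7 kcal/mol: this step lies at the lower edge of that span. The class moves by -1.9 kcal/mol in the median, by less than its allowance; on a single step the median may help or not; for a next step of this class computed alike, add the class's median to its barrier at B3LYP-D3(BJ)/def2-SVP and allow 7.6 kcal/mol either way for the barrier at ωB97M-V/def2-TZVP: the sum lay that near in eight of ten or more of the steps counted. With nothing added this step's barriers at B3LYP-D3(BJ)/def2-SVP and at ωB97M-V/def2-TZVP lie 5.2 kcal/mol apart; adding the median gives 61.9 kcal/mol and leaves 3.3 kcal/mol: within the allowance. This step is one of the 297 steps counted.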